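`O=[S:8]1(=O)[CH2:2][C:6](F)=[CH:1][C@H:5]1c1ccccc1>>O=[S:8]=O.F[C:6](=[CH2:2])/[CH:1]=[CH:5]\c1ccccc1`

`O=[S:8]1(=O)[CH2:2][C:6](Cl)=[CH:1][C@H:5]1c1ccccc1>>O=[S:8]=O.Cl[C:6](=[CH2:2])/[CH:1]=[CH:5]\c1ccccc1`

The pair shown is made of two reactions of a single class: from left to right as drawn, a cheletropic loss of sulfur dioxide from a 3-sulfolene to a diene each time.

Common to the fluoro member and the chloro member is the left-hand side: one molecule, a five-membered ring of one sulfur atom and four carbon atoms, with two oxygen atoms on the sulfur. Common as well is the make-up of the right-hand side: two separate molecules, sulfur dioxide and an open-chain diene. In the ring, S8 is bonded to C2 and to C5, and the carbon atoms run C2, C6, C1, C5, with the double bond between C6 and C1. On the right-hand side C2-S8 and C5-S8 are gone, which leaves S8 with its two oxygen atoms and no bond to carbon. C2-C6 rises to a double bond, C1-C5 rises to a double bond, and C6-C1 drops to a single bond, with C2 now the methylene end of the diene. The one group that is changed stands on C6 on both sides: fluoro in the fluoro member, chloro in the chloro member. C6 is itself an atom whose bonds change, through C2-C6 and C6-C1, and it is next to C2, whose bond to S8 breaks.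

Reaction energies are ranked with their signs, the more negative being the lower, and not ranked at 1.0 kcal/mol or less apart; one definition serves both members: right-hand side less left-hand side, taken between the separate, relaxed molecules of the two sides; the reaction energies compared are electronic ones, from the single level B3LYP-D3(BJ)/def2-SVP; in the solvent model no structure is relaxed again: reactants and products stand as optimised in the gas phase.

In the gas phase, 5.5 kcal/mol is computed as the reaction energy of the fluoro member, 9.2 kcal/mol as that of the chloro member: a difference of 3.7 kcal/mol, and the fluoro member lies lower.

The fluoro member's reaction energy in a conductor-like polarizable continuum model of toluene amounts to 6.8 kcal/mol, the chloro member's to 10.7 kcal/mol: the fluoro member is lower in reaction energy by 3.9 kcal/mol.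

Subtracting the fluoro member's reaction energy from the chloro member's gives the energy of a formal exchange: the chloro member's reaction forwards, the fluoro member's backwards.

The shifts from the gas phase to the conductor-like model of toluene are +1.3 kcal/mol (the fluoro member) and +1.5 kcal/mol (the chloro member); the difference reads +3.7 kcal/mol in the gas phase and +3.9 kcal/mol in the conductor-like model of toluene and so changes by 0.2 kcal/mol.

Within the class (365 counted pairs from 285 reactions), signs aside, the median is 1.7 kcal/mol for a reaction energy's shift and 0.2 kcal/mol for a difference's change, and 0.5 kcal/mol bounds the change in eight pairs out of ten; 269 pairs can be ranked in the gas phase, and in the conductor-like model of toluene the ranking is unchanged in 262, reversed in none and lost, as too close, in 7; this pair was itself counted.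

For a pair of the class that was not counted, estimate the difference in the conductor-like model of toluene by the one in the gas phase; eight times out of ten the two lie within 0.5 kcal/mol; the lower member stays the lower in 262 of 269 pairs that can be ranked; single reaction energies are shifted at least twice as much, 1.7 kcal/mol against 0.2 kcal/mol in the median; the accuracy of the continuum model is not what these counts test.

In this pair the difference changes by 0.2 kcal/mol, within the rule's 0.5 kcal/mol; and the fluoro member keeps the lower reaction energy from the gas phase to the conductor-like model of toluene.

How often such an estimate holds was counted on some computed cases of the class; for further cases it may hold less often.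

B3LYP-D3(BJ)/def2-SVP puts the gas-phase reaction energies too low: on the same geometries ωB97M-V/def2-TZVP gives +15.9 kcal/mol for the fluoro member and +17.3 kcal/mol for the chloro member.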